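The question is which bonds change in `COc1ccccc1[S@@:9]([CH2:6][CH:4]=[CH2:7])=[O:8]>>COc1ccccc1[S:9][O:8][CH2:7][CH:4]=[CH2:6]`, and what barrier the calculation gives for this step.

C7-O8 has to form and C6-S9 has to break. The step drawn here, read from left to right, is a [2,3]-sigmatropic rearrangement of an allylic sulfoxide or selenoxide (the Mislow-Evans type). The reactant, `[CH2:7]=[CH:4][CH2:6][S@@:9](=[O:8])c1ccccc1OC`, is a sulfoxide. Its sulfur, S9, carries three groups: the oxygen O8, drawn with a double bond; a benzene ring; and an allyl chain bound through its methylene carbon C6. S9 is a stereocentre, drawn with one defined configuration. The allyl chain runs from C6 through the methine carbon C4 to the terminal methylene carbon C7, and its double bond is drawn between C4 and C7. On the benzene ring, a methoxy group stands on the carbon next to the one that bears S9. That ring and its methoxy group take part in none of the bond changes, and no atom in either structure carries a formal charge. The new bond joins O8 to C7, the end of the allyl chain that S9 does not bear in the reactant. Three further changes belong to the same step: C4-C7 drops to a single bond, C4-C6 rises to a double bond, and S9-O8 drops to a single bond. At the saddle point, the reacting atoms S9, O8, C7, C4 and C6 form a ring of five atoms. The product, `[CH2:6]=[CH:4][CH2:7][O:8][S:9]c1ccccc1OC`, has two groups on S9, the benzene ring and O8; O8 links S9 to C7, and C6 is the terminal methylene carbon of the new double bond.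

Gas phase, electronic energies, barriers from the reactant at its lowest located minimum; the geometries come from B3LYP-D3(BJ)/def2-SVP. +12.1 kcal/mol: by so much this step's barrier moves from B3LYP-D3(BJ)/def2-SVP, 12.4 kcal/mol, to ωB97M-V/def2-TZVP, 24.5 kcal/mol. The class's own record, 99 steps computed alike: a median move of +12.1 kcal/mol, eight of ten from +7.3 kcal/mol to +13.6 kcal/mol: this step lies inside that span. For a next step of this class computed alike: add the class's median to the barrier at B3LYP-D3(BJ)/def2-SVP and allow for 4.8 kcal/mol: in eight of ten or more of these steps the sum lay that near the barrier at ωB97M-V/def2-TZVP. For this step the sum is 24.5 kcal/mol and the barrier at ωB97M-V/def2-TZVP 24.5 kcal/mol: 0.0 kcal/mol apart, within the allowance; taken as it is, the barrier at B3LYP-D3(BJ)/def2-SVP misses that at ωB97M-V/def2-TZVP by 12.1 kcal/mol; this step is itself among the 99 steps counted.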